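Look at the open chain with me, `C[C:7](=[C:6]=O)/[CH:4]=[CH:9]\N`, and read off what sits where. C7 carries a methyl group and is doubly bonded to C6, which in turn is doubly bonded to an oxygen. On its other side C7 is singly bonded to C4, and C4 is doubly bonded to C9. C9 bears an amino group. The product is `C[C:7]1=[CH:4][C@@H:9](N)[C:6]1=O`, a ring of four carbons in which C6 is a carbonyl carbon and C9 is a saturated carbon that still holds the amino group.

Which bonds have to change? C9-C6 forms, and that closes the ring. C7-C6 drops to a single bond. C7-C4 rises to a double bond. C4-C9 drops to a single bond. No bond breaks. At the transition state the reacting atoms C6, C7, C4 and C9 form a ring of four atoms.

What would you expect from the drawings alone? The forecaster reasoned that one bond forming with nothing to pause at should give a path in one stage. The forecaster argued that the nitrogen lone pair would be conjugated along the chain into the ketene end, and that this would stabilise the open reactant. It reasoned that this conjugation would be given up in the ring, so it expected a barrier toward the top of the range for such closures. The forecaster thought the closure would cost energy or come out about even, so it expected a late transition state.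

Now we walk along the path, and you need two conventions for that. For the energies, barriers are counted from the minimum at the reactant end of the path; unless something else is named they are given in electronic energy, in the gas phase, at B3LYP-D3(BJ)/def2-SVP. For the bonds, bond orders are Wiberg bond orders in the IAO basis.

Keep your eye on the two carbons that must meet, C9 and C6. How close are they on the way up? The calculation finds that at 28% of the stretch of the path in which the bonds change the electronic energy at B3LYP-D3(BJ)/def2-SVP in the gas phase is 31.7 kcal/mol above the minimum at the reactant end of the path, with C9-C6 at 2.30 Å (bond order 0.19).

Where does the top of the path lie? The transition state lies at 51% of the stretch of the path in which the bonds change. There the same pair of carbons is worth another look: at 51% of the stretch of the path in which the bonds change the electronic energy at B3LYP-D3(BJ)/def2-SVP in the gas phase is 38.1 kcal/mol above the minimum at the reactant end of the path, with C9-C6 at 2.10 Å (bond order 0.42). How far along is the new bond when you ask for its midpoint? C9-C6 is half changed at 55% of the stretch of the path in which the bonds change. On the position of the saddle point, the blind forecast that the transition state would be late does not hold: judged by how far the bond changes have come, the transition state is central.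

Beyond the top, stay with the same distance and bond order. Toward the product end, at 94% of the stretch of the path in which the bonds change the electronic energy at B3LYP-D3(BJ)/def2-SVP in the gas phase is 19.4 kcal/mol above the minimum at the reactant end of the path, with C9-C6 at 1.73 Å (bond order 0.81). As for the shape of the whole path, the blind forecast that the path would run in one stage holds: the path runs in one stage.

How high is the climb? The path itself shows a barrier in electronic energy above the minimum at the reactant end of the path at B3LYP-D3(BJ)/def2-SVP in the gas phase that comes to 38.1 kcal/mol. A single-point energy on the same geometries yields a barrier in electronic energy above the minimum at the reactant end of the path at ωB97M-V/def2-TZVP//B3LYP-D3(BJ)/def2-SVP in the gas phase that comes to 37.3 kcal/mol. The blind forecast of 27.0 kcal/mol for the barrier in electronic energy above the minimum at the reactant end of the path at B3LYP-D3(BJ)/def2-SVP in the gas phase came out 11.1 kcal/mol too low.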